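On the left of `N#Cc1ccc(-c2ccc[n:5][c:4]2[N:3]=[N+:2]=[N-:6])cc1>>N#Cc1ccc(-c2ccc[n:5]3[c:4]2[n:3][n:2][n:6]3)cc1` an azide group sits on C4, and C4 is the ring carbon next to the pyridine nitrogen N5. The neighbour of C4 on its other side carries a benzene ring, and that ring bears a cyano group opposite the bond between the two rings. N3 is the azide nitrogen bonded to C4, N2 is the central nitrogen with the formal positive charge, and N6 is the terminal nitrogen with the formal negative charge.

What differs between the two sides? On the right N6 is bonded to N5, so the new bond N5-N6 closes a ring. The product carries a five-membered ring of four nitrogens and one carbon, fused to the pyridine ring. The benzene ring and its cyano group stand unaltered on both sides.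

As drawn, from left to right, this step is an azide-tetrazole ring closure.

Which structures do the energies of this step belong to? The saddle point and the minima on both sides were optimised at B3LYP-D3(BJ)/def2-SVP. Each other level here is a single point on those structures: PBE0-D3(BJ)/def2-SVP, M06-2X/6-31G(d) and M06-2X/6-311+G(d,p). The level is B3LYP-D3(BJ)/def2-SVP in the gas phase and the energies are given in electronic energy, unless something else is named; a barrier is counted from the reactant at its lowest located minimum.

What does going to each of these levels do to the barrier? Start with the level that keeps the basis set of the geometry: set against B3LYP-D3(BJ)/def2-SVP, PBE0-D3(BJ)/def2-SVP//B3LYP-D3(BJ)/def2-SVP moves the barrier, counted from the reactant at its lowest located minimum, by 0.4 kcal/mol, which counts as about the same, both in electronic energy in the gas phase. Next comes a change of both functional and basis set: set against B3LYP-D3(BJ)/def2-SVP, M06-2X/6-31G(d)//B3LYP-D3(BJ)/def2-SVP raises the barrier, counted from the reactant at its lowest located minimum, by 1.1 kcal/mol, both in electronic energy in the gas phase. The remaining level has that same functional with another basis set: set against B3LYP-D3(BJ)/def2-SVP, M06-2X/6-311+G(d,p)//B3LYP-D3(BJ)/def2-SVP raises the barrier, counted from the reactant at its lowest located minimum, by 2.6 kcal/mol, both in electronic energy in the gas phase.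

How high, then, are the barriers themselves? The step faces a barrier of 19.5 kcal/mol in electronic energy above the reactant at its lowest located minimum at B3LYP-D3(BJ)/def2-SVP in the gas phase. Taking the levels in the order used above, the calculation gives a barrier of 19.9 kcal/mol in electronic energy above the reactant at its lowest located minimum at PBE0-D3(BJ)/def2-SVP//B3LYP-D3(BJ)/def2-SVP in the gas phase. Next stands a barrier of 20.6 kcal/mol in electronic energy above the reactant at its lowest located minimum at M06-2X/6-31G(d)//B3LYP-D3(BJ)/def2-SVP in the gas phase. The order ends with a barrier of 22.1 kcal/mol in electronic energy above the reactant at its lowest located minimum at M06-2X/6-311+G(d,p)//B3LYP-D3(BJ)/def2-SVP in the gas phase.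

How do the two sides of the step lie against each other? The ring closes with a reaction energy in electronic energy between the separate, relaxed molecules of the two sides at B3LYP-D3(BJ)/def2-SVP in the gas phase that comes to -0.9 kcal/mol. The first single point returns a reaction energy in electronic energy between the separate, relaxed molecules of the two sides at PBE0-D3(BJ)/def2-SVP//B3LYP-D3(BJ)/def2-SVP in the gas phase that comes to -5.1 kcal/mol. The second gives a reaction energy in electronic energy between the separate, relaxed molecules of the two sides at M06-2X/6-31G(d)//B3LYP-D3(BJ)/def2-SVP in the gas phase that comes to -6.4 kcal/mol. The third has a reaction energy in electronic energy between the separate, relaxed molecules of the two sides at M06-2X/6-311+G(d,p)//B3LYP-D3(BJ)/def2-SVP in the gas phase that comes to -3.4 kcal/mol.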